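`CS(=O)(=O)[c:5]1cc[c:3]([O:9][CH2:10][CH:11]=[CH2:4])[cH:6][cH:7]1`

Let us start with what has to be made and what has to be broken. C6-C4 forms, and O9-C10 breaks. We draw the reactant as `CS(=O)(=O)[c:5]1cc[c:3]([O:9][CH2:10][CH:11]=[CH2:4])[cH:6][cH:7]1`: an allyl group hangs on O9, O9 sits on ring carbon C3, and C6 is the ring carbon next to C3. The methylsulfonyl group stands on C5, across the ring from C3. The product is `CS(=O)(=O)[C:5]1=[CH:7][C@H:6]([CH2:4][CH:11]=[CH2:10])[C:3](=[O:9])C=C1`. In it C3-O9 rises to a double bond, C10-C11 rises to a double bond, and C11-C4 drops to a single bond. The allyl chain has turned end for end: it was held through C10, and now it is held through C4. C6 has become a carbon with four single bonds, bearing one hydrogen and the allyl group.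

At the saddle point, six of the labelled atoms, C3, O9, C10, C11, C4 and C6, form a ring, and its shape is a boat. C7 and C5 lie outside that ring. The geometries of this saddle point and of the minima on both sides come from B3LYP-D3(BJ)/def2-SVP in the gas phase.

Now we want an energy, so we fix our convention: energies are given in electronic energy at B3LYP-D3(BJ)/def2-SVP in the gas phase, unless something else is named, and a barrier is counted from the reactant at its lowest located minimum.

Here are our questions. How high is the climb to this saddle point? And how does that number differ when we put other levels on these same geometries?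

We take the shifts one level at a time, beginning with the level that keeps the name of the geometry's own functional: in electronic energy in the gas phase, the change from B3LYP-D3(BJ)/def2-SVP to B3LYP/6-31G(d)//B3LYP-D3(BJ)/def2-SVP raises the barrier, counted from the reactant at its lowest located minimum, by 1.4 kcal/mol (this shift includes the effect of dropping the dispersion correction). Next we keep the method and take the other basis set: in electronic energy in the gas phase, the change from B3LYP-D3(BJ)/def2-SVP to B3LYP-D3(BJ)/def2-TZVP//B3LYP-D3(BJ)/def2-SVP lowers the barrier, counted from the reactant at its lowest located minimum, by 2.3 kcal/mol. For the next name on our board, in electronic energy in the gas phase, the change from B3LYP-D3(BJ)/def2-SVP to PBE0-D3(BJ)/def2-TZVP//B3LYP-D3(BJ)/def2-SVP raises the barrier, counted from the reactant at its lowest located minimum, by 2.1 kcal/mol. Two levels remain, and they share a name. For one of them, in electronic energy in the gas phase, the change from B3LYP-D3(BJ)/def2-SVP to ωB97X-D/def2-SVP//B3LYP-D3(BJ)/def2-SVP raises the barrier, counted from the reactant at its lowest located minimum, by 8.5 kcal/mol. For its partner, in electronic energy in the gas phase, the change from B3LYP-D3(BJ)/def2-SVP to ωB97X-D/def2-TZVP//B3LYP-D3(BJ)/def2-SVP raises the barrier, counted from the reactant at its lowest located minimum, by 6.5 kcal/mol.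

With the shifts on the board, we write the barriers themselves beside them in the same order: on the geometries optimised at B3LYP-D3(BJ)/def2-SVP, the saddle point's and those of the minima on both sides, the barrier in electronic energy above the reactant at its lowest located minimum in the gas phase comes to 38.1 kcal/mol at B3LYP-D3(BJ)/def2-SVP, 39.6 kcal/mol at B3LYP/6-31G(d), 35.9 kcal/mol at B3LYP-D3(BJ)/def2-TZVP, 40.2 kcal/mol at PBE0-D3(BJ)/def2-TZVP, 46.7 kcal/mol at ωB97X-D/def2-SVP and 44.6 kcal/mol at ωB97X-D/def2-TZVP.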